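Bonds to make and break, by atom label, read off this drawing: `O=c1o[cH:5][cH:3][cH:7][c:9]1F.C[C:4]#[C:2]Br>>C[C:4]1=[C:2](Br)[C@:9]2(F)C(=O)O[C@H:5]1[CH:3]=[CH:7]2`. The step drawn here, read from left to right, is a Diels-Alder reaction of a 2-pyrone with an alkyne. C9-C2 and C5-C4 are the two new bonds on the product side, and no bond is drawn as gone. On the left, `O=c1o[cH:5][cH:3][cH:7][c:9]1F` is the pyrone: a ring of carbons closed by a ring oxygen, with a carbonyl group beside that oxygen. The other molecule, `C[C:4]#[C:2]Br`, is the alkyne, a carbon chain with a triple bond. C2 carries bromine and C4 carries a methyl group. C9 carries fluorine and is joined to the carbonyl carbon; C5 carries one hydrogen and is joined to the ring oxygen. On the right stands `C[C:4]1=[C:2](Br)[C@@:9]2(F)[CH:7]=[CH:3][C@@H:5]1OC2=O`, a bridged bicyclic lactone. C9 and C5 are its bridgeheads, linked by three bridges: C2 and C4; C7 and C3; the carbonyl carbon and the ring oxygen. C2-C4 drops from a triple to a double bond. With the pyrone ring written in localised double bonds, C9-C7 and C3-C5 drop to single bonds, and C7-C3 rises to a double bond. The bromine-bearing C2 is the carbon bonded to the fluorine-bearing C9, and the methyl-bearing C4 is the carbon bonded to C5. Only the level of the energy changes: the geometries are those of B3LYP-D3(BJ)/def2-SVP; a reaction energy is the difference between the separate, relaxed molecules of the two sides; the comparison is of electronic energies in the gas phase. This step's reaction energy reads -31.4 kcal/mol at B3LYP/def2-SVP and -41.0 kcal/mol at B3LYP-D3(BJ)/def2-SVP; that is a shift of -9.6 kcal/mol. In this class, with 389 steps counted, the shift has its median at -9.0 kcal/mol; -10.6 kcal/mol to -7.8 kcal/mol holds eight of ten; among those counted, this step lies inside that span. As to a further step of the class, the estimate of the reaction energy at B3LYP-D3(BJ)/def2-SVP is the value at B3LYP/def2-SVP less 9.0 kcal/mol, usually to within 1.6 kcal/mol, that span's farthest reach from its median; the margin tells how well the one level can stand in for the other in this class, not how accurate either is. Worked on this step, -31.4 kcal/mol less 9.0 kcal/mol makes -40.4 kcal/mol, against -41.0 kcal/mol at B3LYP-D3(BJ)/def2-SVP, a gap of 0.6 kcal/mol, inside the margin.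

How often such an estimate holds was counted on some computed cases of the class; for further cases it may hold less often.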